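On seeing `C[CH2:1][O:7][CH:4](C)C`, the forecaster thought of a loss of dihydrogen from the two carbons beside the ether oxygen. The whole step is `C[CH2:1][O:7][CH:4](C)C>>C[CH-:1][O+:7]=[C:4](C)C.[H][H]`. As drawn, C1 and C4 are both bonded to O7, C1 carries H1 and one methyl group, and C4 carries H4 and two methyl groups. C1-H1 breaks, C4-H4 breaks, and H1-H4 forms. In the product `C[CH-:1][O+:7]=[C:4](C)C` the oxygen has a formal positive charge and C1 a formal negative one, and `[H][H]` lies beside it.

How high would the barrier be? The forecaster reasoned that the charge-separated product should lie high in energy. It reasoned that two strong bonds from carbon to hydrogen would be given up for one bond between the hydrogens and some partial pi bonding over C1, O7 and C4. The forecaster judged that the methyl groups would stabilise the product only a little. It also thought, mistakenly, that losing dihydrogen through a ring of five atoms should be electronically unfavourable, so that an extra cost would come on top of the reaction energy; in fact, with the oxygen lone pair taking part, this loss is symmetry-allowed.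

What would the transition state look like? The forecaster argued that a step costing so much energy should have a saddle point like the product, which it called late. The dihydrogen unit was expected to be almost made there, stretched only slightly. The forecaster pictured H4 leaving the tertiary C4 with hydride character, since that carbon should bear positive charge best next to the oxygen lone pair. C4-H4 was therefore expected to be strongly stretched while H4 bonds to H1.

The saddle point and the energies at ωB97X-D3/def2-TZVP are those of the data set of Grambow, Pattanaik and Green: electronic energies in the gas phase, each side as the set optimised it, the molecules of a side together as one complex. The set checked that the motion of the imaginary mode fits the bonds that change and reports no path followed down from the saddle point. Bond orders (Wiberg, IAO basis) and IAO charges are ours, at B3LYP-D3(BJ)/def2-SVP on the set's geometries, as is any energy named at that level.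

Where do the two hydrogens stand with respect to each other? The reacting atoms form a ring of five atoms at the saddle point, and the optimised structure has an H1-H4 distance of 0.82 Å at the transition state, beside an H1-H4 distance of 0.75 Å in the products' complex. On this distance, the blind forecast of 0.90 Å for H1-H4 at the transition state came out 0.08 Å too long, which counts as a hit.

What of the bond from C4 to its hydrogen? The calculation finds a C4-H4 distance of 1.10 Å in the reactant and a C4-H4 distance of 1.89 Å at the transition state. The forecast of 1.70 Å for C4-H4 came out 0.19 Å too short.

And the other bond from carbon to hydrogen? Here the geometries show a C1-H1 distance of 1.10 Å in the reactant and a C1-H1 distance of 1.93 Å at the transition state. Set side by side, C1-H1 at the transition state, 1.93 Å, is longer than C4-H4, 1.89 Å. In bond order, the bond order of C1-H1 at the transition state, 0.19, and that of C4-H4, 0.18, are about the same. The bond between the hydrogens appears as H1-H4 with a bond order of 0.77 at the transition state, and the bond to oxygen as O7-C4 with a bond order of 1.19.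

What charges do the hydrogens carry? The analysis assigns 0.10 e on H4 in the reactant and -0.03 e on H4 at the transition state. Its partner has 0.10 e on H1 in the reactant and -0.03 e on H1 at the transition state.

How far has each bond changed at the saddle point? By shares of bond order, H1-H4 has made 80% of its change in bond order, C1-H1 has made 83% of its change in bond order, and C4-H4 has made 82% of its change in bond order. H1-H4, C1-H1 and C4-H4 are about equally far along at the transition state. On average the three forming and breaking bonds stand at 82% of their change in bond order at the transition state. As to the position of the saddle point, the blind forecast that the transition state would be late holds: the transition state is late.

What are the energies? The step comes with an 85.1 kcal/mol reaction energy. For the way back there is a 2.1 kcal/mol reverse barrier above the products' complex. The forward climb comes out as a barrier of 87.2 kcal/mol above the reactant. For this height, the blind forecast of 105.0 kcal/mol for the barrier came out 17.8 kcal/mol too high.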